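`C[C:1]1=[C:7](C)[C@@H:6](c2cccnc2)[C:8]1=O`

A: Start with the ring as drawn. C8 is a carbonyl carbon with its oxygen outside the ring. Its neighbour C6 is a saturated carbon that bears a hydrogen and a pyridyl group. C1 and C7 share the ring double bond, and each of them bears a methyl group.

B: How big is that ring?

A: Four-membered as drawn. C8 is bonded to C1 and to C6, and C7 links C1 to C6.

B: And the pyridyl group, is it attached to the double bond?

A: No, it stands on the saturated carbon, next to the carbonyl carbon on one side and next to the methyl-bearing C7 on the other. C6 is also drawn as a defined stereocentre.

B: Then write out both sides.

A: The step as drawn is `C[C:1]1=[C:7](C)[C@@H:6](c2cccnc2)[C:8]1=O>>C[C:1](/[C:7](C)=[CH:6]/c1cccnc1)=[C:8]=O`. On the right the ring is gone. C8 stands between C1 and the oxygen and is drawn with a double bond to each. C6 is now an alkene carbon that keeps its hydrogen and its pyridyl group, and the double bond it shares with C7 is drawn with a defined geometry.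

As drawn, from left to right, this step is an electrocyclic ring opening of a cyclobutenone to a vinylketene.

B: Which bonds change, reading only the drawings?

A: C8-C6 breaks. C8-C1 rises to a double bond and C7-C6 rises to a double bond. C1-C7 drops to a single bond. The two methyl groups, the carbon-oxygen double bond and the pyridine ring are drawn alike on both sides.

B: What would one expect from these structures, with no calculation at hand?

A: The forecaster reasoned that the pyridyl ring would begin to conjugate with the developing double bond at C6 in the transition state. It expected that conjugation to lower the barrier, and it guessed a figure for the barrier. The forecaster pictured a transition state with the breaking bond stretched and the ring still intact. It concluded that the transition state would be central. The forecaster reasoned that the motion would be one smooth stretching and twisting event with no intermediate plateau. That should give a path in one stage.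

B: Then let us follow the path. On what footing do the numbers stand?

A: The level is B3LYP-D3(BJ)/def2-SVP in the gas phase and the energies are given in electronic energy, unless something else is named; a barrier is counted from the minimum at the reactant end of the path. Charges are IAO charges and bond orders are Wiberg bond orders in the IAO basis.

B: The bond to watch is C8-C6. Where does it stand near the start of the stretch?

A: At 2% of the stretch of the path in which the bonds change the electronic energy at B3LYP-D3(BJ)/def2-SVP in the gas phase is 10.0 kcal/mol above the minimum at the reactant end of the path, with C8-C6 at 1.66 Å (bond order 0.83).

B: Where along that stretch does the saddle point come?

A: The transition state lies at 58% of the stretch of the path in which the bonds change. For the breaking bond, C8-C6 is half changed at 52% of that stretch. The blind forecast that the transition state would be central holds: judged by how far the bond changes have come, the transition state is central.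

B: How high is that saddle point?

A: The calculation finds a barrier in electronic energy above the minimum at the reactant end of the path at B3LYP-D3(BJ)/def2-SVP in the gas phase that comes to 22.7 kcal/mol. Beside it stands a barrier in electronic energy above the minimum at the reactant end of the path at ωB97M-V/def2-TZVP//B3LYP-D3(BJ)/def2-SVP in the gas phase that comes to 27.2 kcal/mol. On the height, the blind forecast of 28.0 kcal/mol for the barrier in electronic energy above the minimum at the reactant end of the path at B3LYP-D3(BJ)/def2-SVP in the gas phase lies 5.3 kcal/mol over the calculated value.

B: And the course of the bond changes along the path?

A: The blind forecast that the path would run in one stage holds: along the path the bonds change in one stage.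

B: Now the far end of the stretch. Where has C8-C6 arrived there?

A: At 97% of the stretch of the path in which the bonds change the electronic energy at B3LYP-D3(BJ)/def2-SVP in the gas phase is 14.7 kcal/mol above the minimum at the reactant end of the path, with C8-C6 at 2.50 Å (bond order 0.10). The point at 97% of that stretch is not the path's end: its energy stands 10.4 kcal/mol above the minimum at the product end of the path. The step has a reaction energy in electronic energy between the minima at the two ends of the path at B3LYP-D3(BJ)/def2-SVP in the gas phase that comes to 4.3 kcal/mol.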